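What could the forecaster see? The structures and the bonds that change. What could it not see? Any number from the calculation. I write the reaction down: `O1[C@@H](n2c3ncnc(N)c3nc2)[C@H](O)[C@@H]2O[C:2]([CH:4]=[C:9]21)CC(=O)O.C(#N)[CH:6]=[CH2:5]>>C(C(O)=O)[C@@:2]1([CH:4]=[C:9]2O[C@@H](n3c4c(c(N)ncn4)nc3)[C@@H]([C@@H]2O1)O)[CH2:5][CH:6]C#N`

In kind, the step is an addition of a carbon radical to an alkene that carries an acceptor group.

I read the structures. The substrate has two fused five-membered rings, each with one ring oxygen. C2 is the radical carbon as drawn. It bears the acetic acid side chain and a ring oxygen. It is bonded to C4, and C4 is double-bonded to C9. In the acrylonitrile, C5 is the methylene end and C6 bears the cyano group. C2-C5 is the bond that forms. In the product, C2 is bonded to C5 and the unpaired electron is drawn on C6.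

Now the forecast. The forecaster reasoned that the radical at C2 was well stabilized. It reasoned that C2 was tertiary and allylic through the C4-C9 double bond. The forecaster thought the ring oxygen would donate into the singly occupied orbital. It expected the step to release energy. It expected less release than for a simple alkyl radical because the delocalization at C2 would be sacrificed. The forecaster judged the radical nucleophilic and the acrylonitrile a good acceptor. It expected some charge transfer to lower the barrier. It expected some hindrance at the substituted C2. The forecaster thought an allyl-type radical would need a taller barrier than a simple tertiary alkyl radical. It reasoned that losing the weak attraction between the partners would add to the barrier. The forecaster expected a somewhat later transition state than for reactive alkyl radicals. It expected the forming bond to be slightly shorter than in a very early addition. From all this it inferred a value for the barrier and a length for C2-C5 at the saddle.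

I turn to the height of the barrier. Barriers start from the two partners' complex, as gas-phase electronic energy. The neural network potential OrbMol v2 provided the energies and coordinates.

The calculation gives the step an 8.9 kcal/mol barrier. The blind forecast of 13.0 kcal/mol for the barrier lies 4.1 kcal/mol over the calculated value. Next comes a -13.6 kcal/mol reaction energy from one end of the path to the other. The barrier counts from one conformer and arrangement of the partners, and a lower one is not ruled out.

Now the bonds around the new one. I take them one at a time. The alkene of the acrylonitrile spans a C5-C6 distance of 1.33 Å at the reactant end, a C5-C6 distance of 1.36 Å at the transition state and a C5-C6 distance of 1.49 Å at the path's product end. On the substrate, the bond from the radical carbon shows C4-C2 of length 1.36 Å at the reactant end of the path, a C4-C2 distance of 1.45 Å at the saddle and a C4-C2 distance of 1.52 Å at the path's end. Its neighbour in the ring shows C9-C4 measuring 1.41 Å at the path's reactant end, a C9-C4 distance of 1.34 Å at the transition state and a C9-C4 distance of 1.32 Å at the path's end.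

That leaves the new bond. Its two carbons stand at a C2-C5 distance of 1.55 Å at the product end and a C2-C5 distance of 2.22 Å at the transition state. The forecast of 2.21 Å for C2-C5 is 0.01 Å shorter than the calculated value. The potential approximates ωB97M-V with def2-TZVPD.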